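The bonds to be made and broken in this step are read off the labelled atoms of the reaction as drawn: `COC(=O)[C:5]1=[C:6](OC(C)=O)[C@H:10]2[CH:11]=[CH:9][C@@H:8]1[CH2:4][CH2:3]2>>COC(=O)[c:5]1[c:6](OC(C)=O)[cH:10][cH:11][cH:9][cH:8]1.[CH2:4]=[CH2:3]`. As drawn, from left to right, this step is a retro-Diels-Alder loss of an alkene from a bicyclooctadiene to an arene. Two bonds break, C10-C3 and C8-C4, and no bond arises between atoms that are unconnected in the reactant; what is made here is bond order between atoms already joined. The reactant `COC(=O)[C:5]1=[C:6](OC(C)=O)[C@H:10]2[CH:11]=[CH:9][C@@H:8]1[CH2:4][CH2:3]2` has two bridgehead carbons, C10 and C8, each bearing one hydrogen, and three bridges of two carbons link them. One bridge runs through C6 and C5, which share a double bond; another runs through C11 and C9, which also share a double bond; the remaining one is saturated and consists of the methylene carbons C3 and C4. C6, bonded to the bridgehead C10, carries an acetoxy group through its oxygen. C5, bonded to the bridgehead C8, carries the methyl ester group through its carbonyl carbon. C11 and C9 each bear one hydrogen, and C3 and C4 each bear two, so both substituents stand on a single bridge. With both bonds to the bridgeheads broken, C4-C3 rises to a double bond and the two methylene carbons leave as ethene, `C=C`. C10-C6, C10-C11, C5-C8 and C8-C9 gain double-bond character. The product `COC(=O)[c:5]1[cH:8][cH:9][cH:11][cH:10][c:6]1OC(C)=O` has a new benzene ring made of C5, C6, C10, C11, C9 and C8, with the acetoxy and methyl ester groups on the neighbouring ring carbons C6 and C5. Barriers from the reactant at its lowest located minimum, in electronic energy, in the gas phase, on geometries optimised at B3LYP-D3(BJ)/def2-SVP. At B3LYP-D3(BJ)/def2-SVP this step's barrier is 28.7 kcal/mol, at B3LYP-D3(BJ)/def2-TZVP 26.4 kcal/mol: a move by -2.3 kcal/mol. Over 78 steps of the class, computed alike, that change has a median of -2.5 kcal/mol; its middle eight tenths run from -2.8 kcal/mol to -2.1 kcal/mol: this step lies inside that span. The barrier at B3LYP-D3(BJ)/def2-SVP with the class's median added came within 0.4 kcal/mol of the barrier at B3LYP-D3(BJ)/def2-TZVP in eight of ten or more of these steps: allow for as much on a next step of the class. Tried on this step: 26.2 kcal/mol expected, 26.4 kcal/mol found at B3LYP-D3(BJ)/def2-TZVP: off by 0.2 kcal/mol, inside the allowance. B3LYP-D3(BJ)/def2-TZVP puts this step's barrier too low: on the same geometries ωB97M-V/def2-TZVP gives 35.3 kcal/mol.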